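`C[C@@H:1]1[CH2:8][C:4](CC#N)=[N:7]1>>C/[CH:1]=[N:7]/[C:4](CC#N)=[CH2:8]`

`COC(=O)[C:4]1=[N:7][C@H:1](C)[CH2:8]1>>COC(=O)[C:4](/[N:7]=[CH:1]/C)=[CH2:8]`

As drawn, from left to right, either reaction is a four-electron ring opening of a 1-azetine.

The single change between the two structures is the group on C4: a cyanomethyl group in the cyanomethyl member, a methoxycarbonyl group in the methoxycarbonyl member. Each reactant is a four-membered ring of three carbons and one nitrogen. The ring runs C1, C8, C4, N7 and back to C1, with a double bond between C4 and N7; C1 carries a methyl group and C8 is a methylene. In both reactions C8-C1 breaks and no bond forms. In the same step C4-N7 drops to a single bond, C8-C4 rises to a double bond and N7-C1 rises to a double bond. The varied group sits on an atom next to the breaking bond: C4 is bonded to C8, one end of that bond. Each product is an open-chain azadiene, with C8 as a terminal methylene on C4 and N7 joining C4 to C1.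

Both levels are asked on one set of geometries, optimised at B3LYP-D3(BJ)/def2-SVP; a gap is called only where it is larger than 1.0 kcal/mol; the barriers are told in electronic energy, in the gas phase; both members' barriers are counted from the reactant at its lowest located minimum.

The cyanomethyl member comes to a barrier of 32.3 kcal/mol at B3LYP/def2-SVP, the methoxycarbonyl member to one of 31.0 kcal/mol: the methoxycarbonyl member has the lower one, by 1.3 kcal/mol.

The barriers at B3LYP-D3(BJ)/def2-SVP are 32.1 kcal/mol for the cyanomethyl member and 30.8 kcal/mol for the methoxycarbonyl member; between the two lies a gap of 1.3 kcal/mol, the methoxycarbonyl member being the lower.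

Going from B3LYP/def2-SVP to B3LYP-D3(BJ)/def2-SVP, the barrier of the cyanomethyl member moves by -0.2 kcal/mol, that of the methoxycarbonyl member by -0.2 kcal/mol: taken as the methoxycarbonyl member's barrier less the cyanomethyl member's, the gap is -1.3 kcal/mol before the change and after, no move to the tenth.

Over 399 counted pairs, made of 336 reactions of this class, a single barrier moves by a median of 0.3 kcal/mol, the gap of a pair by a median of 0.2 kcal/mol, signs left aside; eight of ten gaps keep within 0.8 kcal/mol; where the gap is called at B3LYP/def2-SVP, in 266 pairs, the order holds at B3LYP-D3(BJ)/def2-SVP in 254, turns in none and is too close to call in 12; the count holds this pair too.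

With a further pair of the class in view, what the gap is at B3LYP/def2-SVP serves as the estimate at B3LYP-D3(BJ)/def2-SVP, and 0.8 kcal/mol is what eight of ten keep within; the barriers themselves move somewhat further: 0.3 kcal/mol in the median against 0.2 kcal/mol, less than twice as far; how true either level is lies outside these numbers.

Worked on this pair: a move of 0.0 kcal/mol, within the 0.8 kcal/mol that eight of ten keep; and the order stands: the lower barrier is the methoxycarbonyl member's at B3LYP/def2-SVP and at B3LYP-D3(BJ)/def2-SVP.

How often such an estimate holds was counted on some computed cases of the class; for further cases it may hold less often.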